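Start with the drawing: `c1ccc([C:7]2=[CH:9]C[CH:6]=[CH:2]2)cc1.FC(F)[CH:8]=[O:5]>>FC(F)[C@@H:8]1[C@H:9]2C[C@H:6]([CH:2]=[C:7]2c2ccccc2)[O:5]1`. What sits on the reacting atoms? C7 carries the phenyl group and stands next to C9 and C2 in the five-membered ring. C9 and C6 are the two ring carbons joined through the methylene group. On the other partner, C8 bears the difluoromethyl group and a hydrogen, and O5 is the oxygen double-bonded to it. Which bonds must change, then? You can read two new bonds off the product: C9-C8 forms and C6-O5 forms. In the same step C8-O5, C9-C7 and C2-C6 each drop to a single bond, and C7-C2 rises to a double bond. The step drawn here, read from left to right, is a hetero-Diels-Alder reaction of a diene with a heterodienophile.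

The saddle point and the minima on both sides were optimised at B3LYP-D3(BJ)/def2-SVP, and every other level here is a single point on those geometries. At the saddle point the reacting atoms form a ring of six atoms, and the shape is endo, with the difluoromethyl group as the reference group. What is still open? How high is the barrier, what does the whole step give, and how far do these numbers differ from level to level?

First, a word on the convention: unless something else is named, an energy here is an electronic energy at B3LYP-D3(BJ)/def2-SVP in the gas phase and a barrier is counted from the separated molecules. The calculation gives a 5.4 kcal/mol barrier above the separated molecules, in electronic energy at B3LYP-D3(BJ)/def2-SVP in the gas phase. For the whole step you get a -20.5 kcal/mol reaction energy between the separate, relaxed molecules of the two sides, in electronic energy at B3LYP-D3(BJ)/def2-SVP in the gas phase.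

Now hold the structures in place and change the level. Take B3LYP/6-31G(d) first. A single point there yields a 12.9 kcal/mol barrier above the separated molecules, in electronic energy at B3LYP/6-31G(d)//B3LYP-D3(BJ)/def2-SVP in the gas phase. And the whole step? It comes to a -13.6 kcal/mol reaction energy between the separate, relaxed molecules of the two sides, in electronic energy at B3LYP/6-31G(d)//B3LYP-D3(BJ)/def2-SVP in the gas phase. How large is the shift? From B3LYP-D3(BJ)/def2-SVP to B3LYP/6-31G(d)//B3LYP-D3(BJ)/def2-SVP the barrier, counted from the separated molecules, rises by 7.5 kcal/mol; both barriers are in electronic energy in the gas phase.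

What about PBE0-D3(BJ)/def2-TZVP? Here you find a 6.8 kcal/mol barrier above the separated molecules, in electronic energy at PBE0-D3(BJ)/def2-TZVP//B3LYP-D3(BJ)/def2-SVP in the gas phase. The whole step stands at a -22.9 kcal/mol reaction energy between the separate, relaxed molecules of the two sides, in electronic energy at PBE0-D3(BJ)/def2-TZVP//B3LYP-D3(BJ)/def2-SVP in the gas phase. And the shift? From B3LYP-D3(BJ)/def2-SVP to PBE0-D3(BJ)/def2-TZVP//B3LYP-D3(BJ)/def2-SVP the barrier, counted from the separated molecules, rises by 1.4 kcal/mol; both barriers are in electronic energy in the gas phase.

That leaves M06-2X/6-311+G(d,p). The single point on the same structures comes out with a 9.6 kcal/mol barrier above the separated molecules, in electronic energy at M06-2X/6-311+G(d,p)//B3LYP-D3(BJ)/def2-SVP in the gas phase. For the whole step, you read a -22.2 kcal/mol reaction energy between the separate, relaxed molecules of the two sides, in electronic energy at M06-2X/6-311+G(d,p)//B3LYP-D3(BJ)/def2-SVP in the gas phase. One last question: what is the shift this time? From B3LYP-D3(BJ)/def2-SVP to M06-2X/6-311+G(d,p)//B3LYP-D3(BJ)/def2-SVP the barrier, counted from the separated molecules, rises by 4.2 kcal/mol; both barriers are in electronic energy in the gas phase.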